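`[C-:7]#[O+:8].C[NH:6][C:2](=O)C=O`

As drawn, C2 of the amide carries three things: a doubly bonded oxygen, the nitrogen N6 and a formyl group, and N6 in turn bears a methyl group and one hydrogen. The other reactant is carbon monoxide, with C7 triple-bonded to O8, a formal negative charge on C7 and a formal positive charge on O8: `[C-:7]#[O+:8].C[NH:6][C:2](=O)C=O>>C[NH:6][C:7](=[O:8])[C:2](=O)C=O`. In this step, as in every member of its class, a carbon-carbon bond forms, a carbon-nitrogen bond forms, a carbon-nitrogen bond breaks and a carbon-oxygen triple bond becomes a double bond; the members are steps that start from two molecules, all from a public data set and recomputed here. In the steps of one class the same bonds change and the same ones share an atom; the members have at most 10 non-hydrogen atoms. The carbon C7 of the small molecule enters between N6 and C2. The N6-C2 bond breaks, and C7 binds both of these atoms through the new bonds C7-C2 and N6-C7. Both new bonds end on C7, and the bond that breaks joined their two far ends. C7-O8 is a triple bond in the reactant and a double bond in the product. At the saddle point, three of the four labelled atoms form a ring, and the remaining one lies outside it. New in the product is a chain of three carbonyl carbons. C7 is now an amide carbon bearing O8 and N6, and C2 is a ketone carbon between C7 and the formyl group, its nitrogen neighbour exchanged for a carbon neighbour. Gas phase, electronic energies, barriers from the separated molecules; the geometries come from B3LYP-D3(BJ)/def2-SVP. 59.4 kcal/mol at B3LYP-D3(BJ)/def2-SVP, 65.8 kcal/mol at ωB97M-V/def2-TZVP: this step's barrier moves by +6.4 kcal/mol between the two. Among the 68 steps of its class computed alike the median move is +8.7 kcal/mol; between +6.4 kcal/mol and +11.5 kcal/mol lie eight of ten: this step lies at the lower edge of that span. Take the barrier at B3LYP-D3(BJ)/def2-SVP of a next step computed alike and add the median of its class; the barrier at ωB97M-V/def2-TZVP should lie within 2.8 kcal/mol of that: eight of ten or more of the counted steps lay inside. With nothing added this step's barriers at B3LYP-D3(BJ)/def2-SVP and at ωB97M-V/def2-TZVP lie 6.4 kcal/mol apart; once the median is added the distance is 2.3 kcal/mol (the sum: 68.1 kcal/mol): within the allowance. This step is itself among the 68 steps counted.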